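`Br[C@H:4]1[CH2:1][C:6](c2ccccc2)=[N:3]1`

A bromine atom and a hydrogen sit on C4, the stereocentre of the reactant. Next to C4 stand N3, which bears no substituent, and C1, a methylene carbon with two hydrogens. A phenyl group sits on C6, which is bonded to C1 and joined to N3 by the one double bond of the ring. The reactant, `Br[C@H:4]1[CH2:1][C:6](c2ccccc2)=[N:3]1`, is a four-membered ring of three carbons and one nitrogen, and its two substituents other than hydrogen are the bromine atom and the phenyl group. Read round the ring, the atoms run C4, C1, C6, N3 and back to C4. C4 and C6 are each bonded to C1 and to N3, and are not bonded to each other.

The reaction, `Br[C@H:4]1[CH2:1][C:6](c2ccccc2)=[N:3]1>>Br/[CH:4]=[N:3]\[C:6](c1ccccc1)=[CH2:1]`, involves every bond of this ring. C1-C4 breaks, and the ring opens. In the same step, C1-C6 rises to a double bond and C6-N3 drops to a single bond. N3-C4 rises to a double bond, drawn with the bromine atom and C6 on the same side of it.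

The product, `[CH2:1]=[C:6](/[N:3]=[CH:4]\Br)c1ccccc1`, is an open chain that runs from C1 through C6 and N3 to C4. The methylene carbon C1 stands at one end of the chain with its two hydrogens. The bromine atom and the hydrogen stay on C4 at the other end, where the stereocentre of the reactant is gone as drawn. The phenyl group stays on C6, inside the chain and next to N3. Its own bonds are absent from the list of those that change, and so is the bond to bromine.

For this reaction's class there is a card, counted over 35 reactions that we computed ourselves; as drawn, each is a four-electron ring opening of a 1-azetine, and each has a path that joins its two ends; all of them are computed here along the path that forms the new stereogenic double bond in the (Z) form, start from a 2-methoxy-1-azetine with a group at position 4, a 2-phenyl-1-azetine with a group at position 4, a 4-methyl-1-azetine with a group at position 2 or a 1-azetine with a group at position 3, and have 11 to 15 non-hydrogen atoms in all. At ωB97M-V/def2-TZVP//B3LYP-D3(BJ)/def2-SVP in the gas phase, all energies are electronic; a barrier counts from the minimum at the reactant end of the path. Eight of ten barriers of the card lie between 37.4 kcal/mol and 43.8 kcal/mol; the median is 41.9 kcal/mol. As an estimate for a member left out, the median of the others has a mean absolute error of 1.8 kcal/mol; for 69% of the members it lies within two kcal/mol. Left out in its turn, this reaction is given 41.8 kcal/mol. Its calculated barrier is 45.4 kcal/mol. This barrier lies over the upper end of the span in which eight of ten of the card's barriers lie. The estimate missed by 3.6 kcal/mol, too low; that is larger than the card's mean error of 1.8 kcal/mol. At the saddle point, for C1-C4 the card's middle eight tenths run from 2.15 Å to 2.23 Å, the card's estimate is 2.16 Å, the calculated length 2.15 Å. By how far its bonds have changed, this is a central transition state.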